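`C/[CH:6]=[CH:7]/[CH2:8][SiH2:5]c1cccc([N+](=O)[O-])c1`

Notes to self on this allylsilane. Si5 carries two hydrogens and a benzene ring with a nitro group meta to the silicon. Its other neighbour is C8, a methylene carbon, and next along comes C7, with one hydrogen, double-bonded to C6. C6 bears one hydrogen and a methyl group. The step as drawn: `C/[CH:6]=[CH:7]/[CH2:8][SiH2:5]c1cccc([N+](=O)[O-])c1>>C[C@H:6]([CH:7]=[CH2:8])[SiH2:5]c1cccc([N+](=O)[O-])c1`.

The step drawn here, read from left to right, is a 1,3-silyl shift of an allylsilane.

Bookkeeping from the drawing: Si5-C6 forms and Si5-C8 breaks. C7-C6 drops to a single bond, and C8-C7 rises to a double bond. C6 becomes a stereocentre holding silicon, methyl, hydrogen and the new vinyl group, while C8 becomes a terminal methylene. The silicon group therefore moves from one end of the three-carbon chain to the other.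

Open questions. How far is silicon from each end carbon at the saddle point? Has the breaking bond or the forming bond come further? Where between reactant and product does the saddle point lie? What happens to the charges on the atoms involved? How high is the climb, and where does the step end?

Start with distances. The silyl group sets out from an Si5-C8 distance of 1.90 Å at the reactant end of the path. The optimised saddle point has Si5-C6 at 2.28 Å and Si5-C8 at 2.33 Å at the transition state, with a single imaginary frequency of 375i cm-1. The path finishes with an Si5-C6 distance of 1.91 Å at the product end of the path.

Now for how far each bond has travelled, with one convention to note: charges are IAO charges and bond orders are Wiberg bond orders in the IAO basis, at B3LYP-D3(BJ)/def2-SVP. The saddle point carries an Si5-C6 bond order of 0.29 at the transition state and an Si5-C8 bond order of 0.27. Along the carbon chain it has a C8-C7 bond order of 1.28 and a C7-C6 bond order of 1.29. As progress, Si5-C6 has covered 31% of the way to its product bond order, while Si5-C8 has covered 72% of the way to its product bond order. Which one has come further? At the transition state, Si5-C8 is further along than Si5-C6. On average the two forming and breaking bonds stand at 52% of their change in bond order at the transition state, and the transition state is central. Is there any intermediate stop on the way? The path runs in one stage.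

On charges, compare each atom with itself. Silicon has a charge of 0.78 e on Si5 at the reactant end of the path and a charge of 0.86 e on Si5 at the transition state. The carbon receiving it has a charge of -0.14 e on C6 at the reactant end of the path and a charge of -0.26 e on C6 at the transition state.

Now the height. Convention for the energies: what follows is free energy (harmonic, 1 atm) at ωB97X-D/def2-TZVP on geometries from B3LYP-D3(BJ)/def2-SVP in the gas phase wherever nothing else is named, with each barrier counted from the reactant at its lowest located minimum. The calculation gives a barrier in free energy (harmonic, 1 atm) above the reactant at its lowest located minimum at ωB97X-D/def2-TZVP//B3LYP-D3(BJ)/def2-SVP in the gas phase that comes to 46.5 kcal/mol. Does a polar continuum change the barrier? Going from the gas phase to the SMD (solvation model based on density) continuum model of acetonitrile at B3LYP-D3(BJ)/def2-SVP, in electronic energy, moves the barrier, counted from the reactant at its lowest located minimum, by 0.7 kcal/mol, which counts as about the same. And where does the step end? The two sides are separated by a reaction energy of 3.6 kcal/mol in free energy (harmonic, 1 atm) between the separate, relaxed molecules of the two sides at ωB97X-D/def2-TZVP//B3LYP-D3(BJ)/def2-SVP in the gas phase.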